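Which bonds have to be made and broken in `CCOC(=O)[C@:1](C)([CH2:6][CH:2]=[CH2:7])[CH:4]=[CH2:9]>>CCOC(=O)/[C:1](C)=[CH:4]\[CH2:9][CH2:7][CH:2]=[CH2:6]`? C7-C9 has to form, and C6-C1 has to break. The step drawn here, read from left to right, is a Cope rearrangement.

Look at the reactant with me. What sits on C1? You find four different groups on that carbon: a methyl group, an ethyl ester group, a vinyl group and an allyl group. The vinyl group is C4, which carries one hydrogen and a double bond to the methylene end C9. The allyl group reaches C1 through the methylene C6, which is joined to C2, and C2 carries a double bond to the methylene end C7. What happens to those two double bonds? C7-C2 drops to a single bond, and C4-C9 drops to a single bond. C2-C6 rises to a double bond, and C1-C4 rises to a double bond. And what is new in the product? C1 now bears its methyl and ester groups as an alkene carbon, C9 and C7 are two linked methylene groups, and C6 is a methylene end.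

B3LYP-D3(BJ)/def2-SVP, gas phase, for energies, geometries and harmonic frequencies alike; in this class one molecule passes through the saddle point, and both barriers count from the reactant at its lowest located minimum. No vibration is ever at rest; what all of them keep at absolute zero is the zero-point energy, and its change enters the barrier. With zero-point energy the barrier of this step reads 26.1 kcal/mol, in electronic energy 26.8 kcal/mol: they differ by the correction, -0.7 kcal/mol. 506 steps of the class are counted: their median correction is -1.1 kcal/mol, and four of five run from -1.5 kcal/mol to -0.5 kcal/mol; this step's correction lies inside that range. The rule to carry over: electronic barrier less 1.1 kcal/mol gives the barrier with zero-point energy, within 0.6 kcal/mol for at least four in five counted steps. On this step the rule predicts 25.7 kcal/mol, the calculation finds 26.1 kcal/mol, 0.4 kcal/mol away, inside the margin. On the same geometries the more reliable ωB97M-V/def2-TZVP gives this step an electronic barrier of 35.0 kcal/mol.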